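`CC(C)[C:9](C)=[C:6]=O.C[CH:1]=[O:7]>>CC(C)[C@@:9]1(C)[C:6](=O)[O:7][C@@H:1]1C`

`CC(C)[C:9](C)=[C:6]=O.COC(=O)[CH:1]=[O:7]>>COC(=O)[C@H:1]1[C@:9](C)(C(C)C)[C:6](=O)[O:7]1`

As drawn, from left to right, either reaction is a [2+2] cycloaddition of a ketene with a carbonyl compound to a beta-lactone.

The methyl member and the methoxycarbonyl member start from the same ketene. Its C9 carries a methyl group and an isopropyl group and is doubly bonded to C6, and C6 is doubly bonded to an oxygen atom. Both partners are aldehydes, and in each the reacting carbonyl unit has a C1 that carries a hydrogen atom and is doubly bonded to O7. Two bonds form in each reaction: C9-C1 and C6-O7. C9-C6 drops to a single bond, and C1-O7 drops to a single bond. The one group that is changed stands directly on C1, an atom that gains a bond. The methyl member has a methyl group there, and its partner is acetaldehyde. The methoxycarbonyl member has a methoxycarbonyl group there, and its partner is methyl glyoxylate. In that group an ester carbon is bonded to C1 and carries a doubly bonded oxygen atom and a methoxy group. Each product is a four-membered lactone. Its ring runs from C9 through C6, O7 and C1 back to C9. C6 keeps its exocyclic carbonyl oxygen, C9 keeps its methyl and isopropyl groups, and C1 keeps its hydrogen atom and the changed group.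

The energies at both levels rest on the geometries optimised at B3LYP-D3(BJ)/def2-SVP; two barriers that lie 1.0 kcal/mol or less apart count as too close to call; the kind of energy and the medium stay the same throughout: electronic energy, in the gas phase; both members' barriers are counted from the separated molecules.

At M06-2X/def2-TZVP, the methyl member has a barrier of 27.3 kcal/mol and the methoxycarbonyl member one of 22.7 kcal/mol: the two lie 4.6 kcal/mol apart, and the methoxycarbonyl member has the lower barrier.

At ωB97M-V/def2-TZVP the barrier is 26.5 kcal/mol for the methyl member and 21.2 kcal/mol for the methoxycarbonyl member; the methoxycarbonyl member's is the lower by 5.3 kcal/mol.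

From M06-2X/def2-TZVP to ωB97M-V/def2-TZVP the methyl member's barrier moves by -0.8 kcal/mol and the methoxycarbonyl member's by -1.5 kcal/mol; the gap between the two, counted as the methoxycarbonyl member's barrier less the methyl member's, changes from -4.6 kcal/mol to -5.3 kcal/mol, by 0.7 kcal/mol.

Among 461 counted pairs that 357 reactions of the class form, 1.0 kcal/mol is the median size of a barrier's move and 0.2 kcal/mol that of a gap's; eight of ten gaps move by 0.6 kcal/mol or less; among the 335 pairs with a called gap at M06-2X/def2-TZVP the order is the same at ωB97M-V/def2-TZVP for 322, the other way round for none and too close to call for 13; this pair is one of those counted.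

If a further pair of this class is in question, take the gap at M06-2X/def2-TZVP as the estimate of the gap at ωB97M-V/def2-TZVP, usually to within 0.6 kcal/mol; against a gap's 0.2 kcal/mol, a barrier's own median move is 1.0 kcal/mol: twice as much or more; these numbers are on the change of level alone, not on how true either level is.

Worked on this pair: a move of 0.7 kcal/mol, beyond the allowance of 0.6 kcal/mol; the order of the two holds, with the methoxycarbonyl member the lower at M06-2X/def2-TZVP as at ωB97M-V/def2-TZVP.

How often such an estimate holds was counted on some computed cases of the class; for further cases it may hold less often.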